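`C[c:5]1[cH:6][n:4][c:3](N)[nH:9]1`

Student: If I quote a barrier for this ring contraction, how much does the number depend on the level at which it was evaluated?

Tutor: Begin with the bonds. C3-C6 forms and N9-C3 breaks; those are the two changes that the drawn structures demand. The starting molecule is `C[c:5]1[cH:6][n:4][c:3](N)[nH:9]1`, a five-membered ring made of C5, C6, N4, C3 and N9, with a methyl group on C5 and an amino group on C3. N9 carries a hydrogen and is joined to both C5 and C3. The product is `[H]/[N:9]=[C:5](\C)[CH:6]1[N:4]=[C:3]1N`. Here C6, N4 and C3 make a three-membered ring, the amino group is still on C3, and C5 now stands outside that ring as a substituent on C6, carrying its methyl group and N9.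

Follow the atoms one by one. C3 gives up N9 and takes C6 in exchange. N9 keeps its hydrogen and stays attached to C5 alone. Within the drawing, C5-C6 drops to a single bond, and N9-C5 rises to a double bond. At the saddle point the reacting atoms form a ring of four atoms.

The saddle point and the minima on both sides of it were optimised at B3LYP-D3(BJ)/def2-SVP in the gas phase. Every other level enters as a single point on those same structures. That leaves several questions open. What does the dispersion term do to the climb? What happens to the barrier on going from the level of the geometries to each of the other two levels? And how high is the barrier at each of them?

A convention comes before any energy: what follows is electronic energy at B3LYP-D3(BJ)/def2-SVP in the gas phase wherever nothing else is named, with each barrier counted from the minimum at the reactant end of the path.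

Take the dispersion term as the opening question, with the basis set left as it is. The calculation gives the following: at B3LYP-D3(BJ)/def2-SVP, in electronic energy, the D3(BJ) dispersion term moves the barrier, counted from the minimum at the reactant end of the path, by 0.2 kcal/mol, which counts as about the same.

Next comes the change to another functional and another basis set in one move. For that move the calculation finds that, set against B3LYP-D3(BJ)/def2-SVP, M06-2X/def2-TZVP//B3LYP-D3(BJ)/def2-SVP moves the barrier, counted from the minimum at the reactant end of the path, by 0.1 kcal/mol, which counts as about the same, both in electronic energy in the gas phase.

The remaining level is treated in the same way. For it the calculation finds that, set against B3LYP-D3(BJ)/def2-SVP, ωB97M-V/def2-TZVP//B3LYP-D3(BJ)/def2-SVP moves the barrier, counted from the minimum at the reactant end of the path, by 0.5 kcal/mol, which counts as about the same, both in electronic energy in the gas phase.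

Now the heights themselves, in the same order of levels. According to the calculation, the barrier in electronic energy above the minimum at the reactant end of the path in the gas phase, always with the saddle point and the minima on both sides as optimised at B3LYP-D3(BJ)/def2-SVP, comes to 89.0 kcal/mol at B3LYP-D3(BJ)/def2-SVP, 89.1 kcal/mol at B3LYP/def2-SVP, 89.1 kcal/mol at M06-2X/def2-TZVP and 88.5 kcal/mol at ωB97M-V/def2-TZVP.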